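`CC(=O)[C:1]1=[CH:6][C@H:4](C)[S:3](=O)(=O)[CH2:5]1>>CC(=O)[C:1](/[CH:6]=[CH:4]/C)=[CH2:5].O=[S:3]=O`

`CC(C)(C)[C:1]1=[CH:6][C@H:4](C)[S:3](=O)(=O)[CH2:5]1>>CC(C)(C)[C:1](/[CH:6]=[CH:4]/C)=[CH2:5].O=[S:3]=O`

Each of the two reactions drawn here, read from left to right, is a cheletropic loss of sulfur dioxide from a 3-sulfolene to a diene.

The single change between the two structures is the group on C1: the acetyl member carries an acetyl group there, and the tert-butyl member a tert-butyl group. Everything else in the two reactants is drawn alike. Each reactant is a five-membered ring. S3 carries two oxygens and is bonded to C4 and C5. C4 holds a methyl group and one hydrogen and is joined to C6; C6 is double-bonded to C1; C5 is a methylene that links C1 to S3. In both members the bonds C4-S3 and C5-S3 break, S3 leaves with its two oxygens, and no bond forms between atoms that were apart. Along the carbon chain, C1-C5 rises to a double bond, C4-C6 rises to a double bond, and C6-C1 drops to a single bond. The changed group stands on C1, which is an end of neither breaking bond; C1 is the direct neighbour of C5. The products are sulfur dioxide and an open-chain diene, in which C5 is a terminal methylene, C1 bears the acetyl or tert-butyl group, and C4 carries its methyl group.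

Two barriers that lie 1.0 kcal/mol or less apart count as too close to call; electronic energy and the gas phase apply to every barrier here; both members' barriers are counted from the reactant at its lowest located minimum; both levels use one set of geometries, optimised at B3LYP-D3(BJ)/def2-SVP. At M06-2X/def2-TZVP, the acetyl member has a barrier of 30.8 kcal/mol and the tert-butyl member one of 32.6 kcal/mol, a gap of 1.8 kcal/mol with the acetyl member as the lower. At ωB97M-V/def2-TZVP the barrier is 32.9 kcal/mol for the acetyl member and 34.4 kcal/mol for the tert-butyl member; between the two lies a gap of 1.5 kcal/mol, the acetyl member being the lower. The acetyl member's barrier moves by +2.1 kcal/mol from M06-2X/def2-TZVP to ωB97M-V/def2-TZVP, the tert-butyl member's by +1.8 kcal/mol; the tert-butyl member's barrier less the acetyl member's makes a gap of +1.8 kcal/mol before the change and of +1.5 kcal/mol after, a move of 0.3 kcal/mol. Among 438 counted pairs that 294 reactions of the class form, the sizes of the moves have these medians: 2.1 kcal/mol for a barrier, 0.2 kcal/mol for a gap; for eight of ten gaps the move is 0.4 kcal/mol or less; of the 280 pairs whose gap is called at M06-2X/def2-TZVP, the order at ωB97M-V/def2-TZVP is the same in 267, the reverse in none and too close to call in 13; this pair is one of those counted. Where a further pair of the class comes in, the gap at ωB97M-V/def2-TZVP is estimated as the gap at M06-2X/def2-TZVP, plus or minus 0.4 kcal/mol in eight cases of ten; the barriers themselves move at least twice as far: 2.1 kcal/mol in the median against 0.2 kcal/mol; these numbers are on the change of level alone, not on how true either level is. With 0.3 kcal/mol, the move of this pair's gap lies within the allowance of 0.4 kcal/mol; the order of the two holds, with the acetyl member the lower at M06-2X/def2-TZVP as at ωB97M-V/def2-TZVP.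

How often such an estimate holds was counted on some computed cases of the class; for further cases it may hold less often.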